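Question: what happens, bond by bond, along the path of `O=[S:7]1(=O)[CH2:3][CH:6]=[C:5](C2CC2)[C@H:1]1c1ccccc1>>O=[S:7]=O.c1ccc(/[CH:1]=[C:5](\C2CC2)[CH:6]=[CH2:3])cc1`, and how high is its barrier?

The reactant is a ring of five atoms with one sulfur atom in it, and that sulfur carries two oxygen atoms. C1 is bonded to S7 and bears the phenyl group and one hydrogen. C3, the other carbon on S7, is a methylene end with no substituent. C5 is the ring neighbour of C1 and bears the cyclopropyl group. C5 is joined by a double bond to C6, and C6 carries one hydrogen and links on to C3. The phenyl group thus sits directly on one of the two carbons bonded to S7, and the cyclopropyl group sits on the neighbour of that carbon.

As drawn, from left to right, this step is a cheletropic loss of sulfur dioxide from a 3-sulfolene to a diene.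

Reading the two sides of the arrow, the bonds C3-S7 and C1-S7 break, and sulfur dioxide leaves as a separate molecule. C3-C6 rises to a double bond, and so does C5-C1. C6-C5 drops to a single bond. In the diene, C1 keeps the phenyl group, C5 keeps the cyclopropyl group, and C3 is the methylene end.

What would one expect from these structures alone? The forecaster expected no intermediate, and it pictured a single transition state; the path should run in one stage. The forecaster reasoned that the phenyl group on C1 would spread out any radical or cation-like character there. The bond C1-S7 should therefore stretch more easily than C3-S7, since C3 would have no such help. The forecaster concluded that C1-S7 would change ahead of C3-S7, with C3-S7 catching up past the transition state. The forecaster argued that the loss of a small stable molecule would place the transition state centrally on the path. The forecaster thought that the weakening at C1 and the extended conjugation of the forming diene would lower the barrier, and it guessed one figure for the electronic energy of that climb.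

Now the calculation, taken from the reactant end of the path. Barriers are counted from the minimum at the reactant end of the path; unless something else is named they are given in electronic energy, in the gas phase, at B3LYP-D3(BJ)/def2-SVP. By bond order is meant the Wiberg bond order in the IAO basis. The things to watch are the two bonds to S7, each with its length and its bond order, and the energy beside them.

What do these two bonds look like near the start of the stretch? In the calculation, at 1% of the stretch of the path in which the bonds change the electronic energy at B3LYP-D3(BJ)/def2-SVP in the gas phase is 5.6 kcal/mol above the minimum at the reactant end of the path, with C3-S7 at 1.87 Å (bond order 0.71), C1-S7 at 1.91 Å (0.66).

Where does the transition state lie? The transition state comes at 45% of the stretch of the path in which the bonds change. As for its place on the path, the blind forecast that the transition state would be central holds: judged by how far the bond changes have come, the transition state is central.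

Next come the same two bonds at the top of the climb: at 45% of the stretch of the path in which the bonds change the electronic energy at B3LYP-D3(BJ)/def2-SVP in the gas phase is 16.9 kcal/mol above the minimum at the reactant end of the path, with C3-S7 at 2.35 Å (bond order 0.32), C1-S7 at 2.23 Å (0.37). The guess that C1-S7 would stretch more easily does not hold at the transition state, where C3-S7 has stretched further.

The point at 45% of that stretch is not the path's end: its energy stands 16.7 kcal/mol above the minimum at the product end of the path. The step has a reaction energy in electronic energy between the minima at the two ends of the path at B3LYP-D3(BJ)/def2-SVP in the gas phase that comes to 0.2 kcal/mol.

How high is the top of the climb? The calculation gives the step a 16.9 kcal/mol barrier in electronic energy above the minimum at the reactant end of the path at B3LYP-D3(BJ)/def2-SVP in the gas phase. Beside it stands a 30.6 kcal/mol barrier in electronic energy above the minimum at the reactant end of the path at ωB97M-V/def2-TZVP//B3LYP-D3(BJ)/def2-SVP in the gas phase. On the height of the climb, the blind forecast of 28.0 kcal/mol for the barrier in electronic energy above the minimum at the reactant end of the path at B3LYP-D3(BJ)/def2-SVP in the gas phase was 11.1 kcal/mol too high.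

Do the two carbon-sulfur bonds change together or one after the other? C3-S7 reaches half of its change at 41% of the stretch of the path in which the bonds change. C1-S7 reaches half of its change at 45% of that stretch. The blind forecast that C1-S7 would change before C3-S7 along the path has the numbers leaning against it: they put C3-S7 ahead, though not by enough on every measure for a firm call.

How many stages does the path have? The forecast that the path would run in one stage holds: the path runs in one stage. On the same geometries the more reliable ωB97M-V/def2-TZVP gives this step a reaction energy of +13.7 kcal/mol.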